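`CC[N:5]=[N+:8]=[N-:2].C[C:9](C)=[CH:4][N+](=O)[O-]`

Start with the drawing, and look at what sits where. Ethyl azide meets an alkene with two methyl groups on C9 and one group on C4, and for the nitro member you write it like this: `CC[N:5]=[N+:8]=[N-:2].C[C:9](C)=[CH:4][N+](=O)[O-]>>CC[N:5]1[N:8]=[N:2][C:9](C)(C)[C@@H:4]1[N+](=O)[O-]`. The trifluoromethoxy member is drawn in the same way: `CC[N:5]=[N+:8]=[N-:2].C[C:9](C)=[CH:4]OC(F)(F)F>>CC[N:5]1[N:8]=[N:2][C:9](C)(C)[C@H:4]1OC(F)(F)F`. Which bonds form? N5 closes onto C4 and N2 closes onto C9. C4-C9 drops to a single bond, and so does N5-N8. The product is a ring of five atoms.

What has been changed? One group, the one on C4: a nitro group in one member, a trifluoromethoxy group in the other. It sits directly on an atom that gains a bond, and you find the two methyl groups on the other alkene carbon in both members.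

What might that swap do? The forecaster reasoned that the nitro group would pull the empty orbital of the alkene down sharply. It reasoned that the filled orbital of the azide would then dominate, and it mistakenly took this orbital to be largest on N2, though in an azide it is largest on the substituted nitrogen, here N5. It also expected the empty orbital to be concentrated on C9, and, on its mistaken premise about N2, that would make the given bonding pattern the electronically preferred one. The forecaster judged that the trifluoromethoxy group would neither lower the empty orbital much nor raise the filled one much. It expected little electronic help for that member and a slight mismatch with the given pattern. The forecaster concluded that the nitro member would have the lower barrier, and it guessed the size of the gap.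

Here the level is ωB97M-V/def2-TZVP//B3LYP-D3(BJ)/def2-SVP in the gas phase, energies are told in electronic energy and a barrier is measured from the separated molecules, save where something else is named. The blind forecast that the nitro member would have the lower barrier holds: the barrier in electronic energy above the separated molecules at ωB97M-V/def2-TZVP//B3LYP-D3(BJ)/def2-SVP in the gas phase for the trifluoromethoxy member, 21.4 kcal/mol, is higher than that for the nitro member, 19.7 kcal/mol. On the size of the gap, the blind forecast of 6.0 kcal/mol for the gap by which the nitro member would lie below the other, both barriers taken in electronic energy above the separated molecules at ωB97M-V/def2-TZVP//B3LYP-D3(BJ)/def2-SVP in the gas phase, came out 4.3 kcal/mol too large.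

So what does the swap on C4 do to the barrier? The barrier in electronic energy above the separated molecules at ωB97M-V/def2-TZVP//B3LYP-D3(BJ)/def2-SVP in the gas phase of the nitro member lies 1.7 kcal/mol below that of the trifluoromethoxy member.

Now you look inside each transition state. By bond order is meant the Wiberg bond order in the IAO basis, at B3LYP-D3(BJ)/def2-SVP. Begin at C4, the atom that carries the changed group, where N5-C4 forms. The two members are about the same in the mean share of their change in bond order that the two forming bonds have made, the share of its change in bond order that N5-C4 has made and the synchronicity, all at the transition state.

What about the new bond at the other alkene carbon? The share of its change in bond order that N2-C9 has made at the transition state of the nitro member, 43%, is larger than that at the transition state of the trifluoromethoxy member, 37%.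

Where do these saddle points sit on the path? The transition state is early in both members.

And where does each path end? Both end at the closed ring, and the reaction energy in electronic energy between the separate, relaxed molecules of the two sides at ωB97M-V/def2-TZVP//B3LYP-D3(BJ)/def2-SVP in the gas phase for the trifluoromethoxy member, -36.8 kcal/mol, is lower than that for the nitro member, -34.7 kcal/mol.

Finally, what do you see at the level that built the geometries? The barrier in electronic energy above the separated molecules at B3LYP-D3(BJ)/def2-SVP in the gas phase for the nitro member, 13.0 kcal/mol, is lower than that for the trifluoromethoxy member, 14.6 kcal/mol.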